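`[CH2:5]=[N+:4]=[N-:8].CCOC(=O)C[C:3]#[CH:7]>>CCOC(=O)C[C:3]1=[CH:7][N:8]=[N:4][CH2:5]1`

`CC(=O)[CH:5]=[N+:4]=[N-:8].CCOC(=O)C[C:3]#[CH:7]>>CCOC(=O)C[C:3]1=[CH:7][N:8]=[N:4][C@H:5]1C(C)=O`

Read from left to right, both reactions drawn here are of one class: each is a 1,3-dipolar cycloaddition of a diazo compound to an alkyne.

The alkyne partner is the same in both reactions: an ethyl ester whose acid chain ends in a carbon-carbon triple bond, C3-C7. C7 is the terminal alkyne carbon and carries a hydrogen; C3 carries the methylene that links to the ester carbonyl. The diazo unit is the same too: C5 is double-bonded to N4, and N4 to the terminal N8, with a positive formal charge on N4 and a negative one on N8. In both reactions two bonds form, C5-C3 and N8-C7, and no atoms come apart. C5-N4 drops to a single bond and C3-C7 drops to a double bond. The hydrogen member starts from diazomethane, where C5 carries two hydrogens. The acetyl member starts from diazoacetone, where an acetyl group replaces one of those hydrogens. That group sits directly on C5, an atom that gains a bond. Each product is a five-membered ring of C3, C7, N8, N4 and C5, with a double bond between C3 and C7 and another between N4 and N8. In the acetyl member's product C5 bears the acetyl group and one hydrogen; in the hydrogen member's product it is a methylene.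

A gap is called only where it is larger than 1.0 kcal/mol; every barrier below is an electronic energy at B3LYP-D3(BJ)/def2-SVP; one set of geometries, from the gas phase, serves both media; for either member a barrier is the height above the separated molecules.

The barriers in the gas phase are 12.1 kcal/mol for the hydrogen member and 10.9 kcal/mol for the acetyl member: the acetyl member has the lower barrier, by 1.2 kcal/mol.

The hydrogen member comes to a barrier of 15.4 kcal/mol in a conductor-like polarizable continuum model of acetonitrile, the acetyl member to one of 16.0 kcal/mol, a gap of 0.6 kcal/mol: too close to call.

The barriers move by +3.3 kcal/mol for the hydrogen member and by +5.1 kcal/mol for the acetyl member between the gas phase and the conductor-like model of acetonitrile: the gap (the acetyl member's barrier less the hydrogen member's) goes from -1.2 kcal/mol to +0.6 kcal/mol and so moves by 1.8 kcal/mol.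

For the 326 pairs counted in this class, which 312 reactions make up, by size, the median move is 1.5 kcal/mol for a barrier and 0.6 kcal/mol for a gap, and eight gaps of ten move by 1.4 kcal/mol or less; 225 of the pairs have a gap that is called in the gas phase: in the conductor-like model of acetonitrile the order is kept in 203 of these, turned round in 1 and too close to call in 21; this pair is one of those counted.

With a further pair of the class in view, carry the gap over from the gas phase to the conductor-like model of acetonitrile unchanged and allow 1.4 kcal/mol, which covers eight cases of ten; a barrier by itself moves by 1.5 kcal/mol in the median, at least twice as far as a gap (0.6 kcal/mol); how true the continuum model is lies outside these numbers.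

The gap of this pair moves by 1.8 kcal/mol, which lies beyond the 1.4 kcal/mol that covers eight cases of ten; and the order that is called in the gas phase cannot be called in the conductor-like model of acetonitrile.

How often such an estimate holds was counted on some computed cases of the class; for further cases it may hold less often.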